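The bonds to be made and broken stand in the labelled reaction `C=[CH2:3].C[C:2](N)=[O:4]>>C=[CH:3][C:2](C)(N)[OH:4]`: C2-C3 and O4-H3 are to be made, and C3-H3 is to be broken. Its class: steps of two public data sets, computed anew, in which bonds between the same elements form, break and change their order in the same pattern. One reactant, `C=[CH2:3]`, is ethene, two carbons joined by a double bond and carrying four hydrogens between them; C3 is one of these carbons, and H3 is one of the two hydrogens on it. The other reactant, `C[C:2](N)=[O:4]`, is acetamide. Its carbonyl carbon C2 bears a methyl group and an amino group beside the double bond to O4, and O4 carries no hydrogen as drawn. Neither molecule holds a ring or a formal charge. The two reactants combine into one molecule with no atom lost: a carbon-hydrogen bond of ethene adds across the carbonyl group of acetamide. In this single step C3-H3 breaks, H3 passes to O4, where O4-H3 forms, C2-C3 forms, and C2-O4 drops to a single bond. At the saddle point the reacting atoms C2, C3, O4 and H3 form a ring of four atoms. The product, `C=[CH:3][C:2](C)(N)[OH:4]`, is an open chain with a new carbon-carbon bond and a new hydroxyl group: C2 now bears four single bonds, to the methyl group, the amino group, the hydroxyl oxygen and a vinyl group, and C3 is the inner carbon of that vinyl group, with one hydrogen left on it.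
On geometries from B3LYP-D3(BJ)/def2-SVP throughout: electronic energies in the gas phase, with barriers from the separated molecules. This step's barrier reads 73.4 kcal/mol at M06-2X/def2-TZVP and 73.5 kcal/mol at ωB97M-V/def2-TZVP, a move by +0.1 kcal/mol. That move has a median of +0.6 kcal/mol in its class (89 steps computed alike) and runs from -0.9 kcal/mol to +1.2 kcal/mol in eight of ten: this step lies inside that span. A next step of this class computed alike: its barrier at M06-2X/def2-TZVP plus the class's median, give or take 1.5 kcal/mol, is what to expect at ωB97M-V/def2-TZVP: it held in eight of ten or more of these steps. On this step itself 73.4 kcal/mol with the median added gives 74.0 kcal/mol, 0.5 kcal/mol from the 73.5 kcal/mol at ωB97M-V/def2-TZVP: within that allowance; taken as it is, the barrier at M06-2X/def2-TZVP misses that at ωB97M-V/def2-TZVP by 0.1 kcal/mol; this step is itself among the 89 steps counted.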